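Question: for the step `O=[C:9]=[C:2]=[C:4]=[C:1]=[N:6][NH2:8]>>O=[C:9]([C:2]#[C:4][C:1]#[N:6])[NH2:8]`, how high is the barrier, how long are the two changing bonds at the saddle point, and where does the transition state stand between the two sides?

The forecaster could see the two drawn structures, the bonds that change, and the level and medium of the calculation; it could see no energy, no distance and no bond order. The reactant `[NH2:8][N:6]=[C:1]=[C:4]=[C:2]=[C:9]=O` is a chain of cumulated double bonds, with an amino group on N6 at one terminus and a carbonyl oxygen on C9 at the other. The product `[N:6]#[C:1][C:4]#[C:2][C:9]([NH2:8])=O` carries the same amino nitrogen on C9. Between the two pictures N8-N6 breaks and N8-C9 forms. C2-C4 is drawn double in the reactant and triple in the product, and so is C1-N6, while C9-C2 and C4-C1 drop from double to single. The reacting atoms N8, N6, C1, C4, C2 and C9 make up a ring of six atoms at the transition state.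

The forecaster reasoned that the bond between the two nitrogens would be weak and that the new bond to the ketene carbon would be strong. It pictured the lone pair of N8 attacking C9 while electron density would flow back through the chain to N6. The forecaster thought that the obstacle would be geometric, since the chain should be close to linear and N8 should stand at a distance from C9. It reasoned that the chain would have to bend before N8 could reach C9, and that this bending would cost energy. From that cost it guessed its barrier. It expected the forming bond to be partly made and the breaking bond to be stretched from its usual value. The forecaster concluded that the transition state would be central.

Now the calculation, geometry before energy. The reactant shows an N8-N6 distance of 1.33 Å in the reactant as the data set optimised it, and the product shows an N8-C9 distance of 1.37 Å in the product as the data set optimised it. The saddle point has N8-N6 at 1.58 Å and N8-C9 at 2.04 Å at the transition state, and its vibrational analysis gives a single imaginary frequency of 331i cm-1. On the meaning of the next numbers: bond orders are Wiberg bond orders in the IAO basis and charges are IAO charges, at B3LYP-D3(BJ)/def2-SVP on the data set's geometries. The calculation gives N8-N6 with a bond order of 0.90 at the transition state and N8-C9 with a bond order of 0.39. On how much each has changed: N8-N6 has made 28% of its change in bond order, and N8-C9 has made 31% of its change in bond order. On the two side by side: at the transition state, N8-C9 and N8-N6 are about equally far along. In the chain the calculation gives C9-C2 with a bond order of 1.27 at the transition state, C2-C4 with a bond order of 2.05 and C4-C1 with a bond order of 1.55. The nitrile end shows C1-N6 with a bond order of 1.80. For the migrating nitrogen the charges are -0.31 e on N8 in the reactant as the data set optimised it and -0.40 e on N8 at the transition state. For the carbon that receives it they are 0.38 e on C9 in the reactant as the data set optimised it and 0.46 e on C9 at the transition state.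

The energies need a convention: unless something else is named, an energy here is an electronic energy at B97-D3/def2-mSVP in the gas phase, and a barrier is counted from the reactant as the data set optimised it. Bond orders, charges and any energy named at B3LYP-D3(BJ)/def2-SVP are ours, on the geometries of the data set of Grambow, Pattanaik and Green; the energies at B97-D3/def2-mSVP are that set's own; it checked that the motion of the imaginary mode fits the bonds that change, and it reports no path followed down from the saddle point. The data set lists this step in the opposite direction: the side told here as the reactant is the one that it lists as the product, and the barrier told here is counted from the data set's own energies of the saddle point and of that side. The calculation gives a 61.3 kcal/mol barrier in electronic energy at B97-D3/def2-mSVP in the gas phase (above the reactant as the data set optimised it). Between the two sides it gives a -46.5 kcal/mol reaction energy in electronic energy at B97-D3/def2-mSVP in the gas phase (between the two sides as the data set optimised them). The way back has a 107.9 kcal/mol reverse barrier in electronic energy at B97-D3/def2-mSVP in the gas phase (above the product as the data set optimised it).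

The verdicts come item by item. On the breaking bond: the blind forecast of 1.70 Å for N8-N6 at the transition state came out 0.12 Å too long, which counts as a hit. On the forming bond: the forecast of 1.95 Å for N8-C9 came out 0.09 Å too short, which counts as a hit. On the place of the transition state: the blind forecast that the transition state would be central does not hold: this is an early transition state. On the barrier: the blind forecast of 38.0 kcal/mol for the barrier in electronic energy at B97-D3/def2-mSVP in the gas phase (above the reactant as the data set optimised it) came out 23.3 kcal/mol too low.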